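Note to self, start with the drawing and the groups around the reacting atoms: `C[S@@:2]([CH2:9][CH3:3])=[N:6]S(=O)(=O)c1ccco1>>[CH2:3]=[CH2:9].C[S:2][NH:6]S(=O)(=O)c1ccco1`.

As drawn, from left to right, this step is a syn elimination of a sulfilimine over five centres, the nitrogen taking the beta hydrogen, giving an alkene and a sulfenamide.

On the left, S2 carries a methyl group, an ethyl group and N6, with the link to N6 drawn double. The ethyl group is attached through its methylene carbon C9, and its terminal carbon C3 is the methyl end that holds H3. N6 bears a sulfonyl group, whose sulfur is joined to a furan ring at the carbon next to the ring oxygen. Now the bond changes. H3-C3 breaks and H3-N6 forms: the hydrogen passes from carbon to nitrogen. C9-S2 breaks, which takes the two-carbon unit off sulfur. C3-C9 rises to a double bond, and C3 and C9 leave as ethene. On the right, the sulfenamide has S2 bonded to the methyl group and to N6 by single bonds, and N6 bonded to the former H3 and the sulfonyl group.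

No structure was relaxed in a solvent model: each such model acts on the gas-phase geometries as they are; each barrier stands above the reactant at its lowest located minimum; the level is B3LYP-D3(BJ)/def2-SVP throughout, and the kind of energy is electronic. From the gas phase to a conductor-like polarizable continuum model of acetonitrile this step's barrier goes from 23.0 kcal/mol to 27.7 kcal/mol; the shift with the change of medium is +4.7 kcal/mol. Looking at all 75 counted steps of this class, the median of the shifts is +3.2 kcal/mol, and +1.2 kcal/mol to +4.6 kcal/mol is the span of eight in ten; this step is one of the counted; it lies above that span. For a further step that belongs to this class, add 3.2 kcal/mol to the value in the gas phase, and the result estimates that step's barrier in the conductor-like model of acetonitrile; the margin on that is 2.0 kcal/mol (so far does the span reach from its median); such a margin leaves the continuum model's own error aside; at 2.0 kcal/mol the margin is over half of the median's 3.2 kcal/mol: the rule says which way the barrier shifts rather than how far. With this step's own numbers the rule reads 23.0 kcal/mol plus 3.2 kcal/mol, or 26.2 kcal/mol; the barrier computed in the conductor-like model of acetonitrile is 27.7 kcal/mol, so that 1.5 kcal/mol lies between the two, inside the margin; had nothing been added, 4.7 kcal/mol would lie between the two; a step past the span's end nearer the median may still be inside the margin, which goes by the longer side. With the geometries unchanged, a better level, ωB97M-V/def2-TZVP, gives this step a gas-phase barrier of 34.5 kcal/mol.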